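Start with what sits on and next to the reacting atoms. In `CS(=O)(=O)[C:6]([CH:3]=[CH2:2])=[CH2:9]` you find a methylsulfonyl group on C6, and C6 also carries the methylene end C9 and the vinyl arm of C3 and C2. In `Clc1ccccc1[CH:8]=[O:7]` the aldehyde carbon C8 bears an ortho-chlorophenyl ring and is double-bonded to O7. Now look at the other side of the arrow: `CS(=O)(=O)[C:6]1=[CH:3][CH2:2][O:7][C@@H:8](c2ccccc2Cl)[CH2:9]1`. What must change? Two bonds form, C9-C8 and C2-O7. C6-C3 rises to a double bond, while C9-C6, C3-C2 and C8-O7 each drop to a single bond.

As drawn, from left to right, this step is a hetero-Diels-Alder reaction of a diene with a heterodienophile.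

The saddle point and the minima on both sides were optimised at B3LYP-D3(BJ)/def2-SVP, and there the reacting atoms of the saddle point form a ring of six atoms. Every other level here is a single point on those structures. So what is open? How high is the barrier, and how far does that number differ from level to level?

Unless something else is named, barriers are counted from the separated molecules and given in electronic energy, in the gas phase, at B3LYP-D3(BJ)/def2-SVP. What does the geometry's own level say? You get an 18.0 kcal/mol barrier above the separated molecules, in electronic energy at B3LYP-D3(BJ)/def2-SVP in the gas phase. For the step as a whole, the calculation has a reaction energy of -28.1 kcal/mol between the separate, relaxed molecules of the two sides, in electronic energy at B3LYP-D3(BJ)/def2-SVP in the gas phase.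

Begin the round of levels with B3LYP/6-31G(d). Here you read a 27.6 kcal/mol barrier above the separated molecules, in electronic energy at B3LYP/6-31G(d)//B3LYP-D3(BJ)/def2-SVP in the gas phase. The step as a whole comes with a reaction energy of -21.0 kcal/mol between the separate, relaxed molecules of the two sides, in electronic energy at B3LYP/6-31G(d)//B3LYP-D3(BJ)/def2-SVP in the gas phase. What is the shift? From B3LYP-D3(BJ)/def2-SVP to B3LYP/6-31G(d)//B3LYP-D3(BJ)/def2-SVP the barrier, counted from the separated molecules, rises by 9.6 kcal/mol; both barriers are in electronic energy in the gas phase.

Turn next to M06-2X/6-31G(d). This single point yields a 21.0 kcal/mol barrier above the separated molecules, in electronic energy at M06-2X/6-31G(d)//B3LYP-D3(BJ)/def2-SVP in the gas phase. Beside it stands a reaction energy of -34.2 kcal/mol between the separate, relaxed molecules of the two sides, in electronic energy at M06-2X/6-31G(d)//B3LYP-D3(BJ)/def2-SVP in the gas phase. And the shift? From B3LYP-D3(BJ)/def2-SVP to M06-2X/6-31G(d)//B3LYP-D3(BJ)/def2-SVP the barrier, counted from the separated molecules, rises by 3.0 kcal/mol; both barriers are in electronic energy in the gas phase.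

Change the basis set alone and you have M06-2X/6-311+G(d,p). The barrier entry is now a 22.2 kcal/mol barrier above the separated molecules, in electronic energy at M06-2X/6-311+G(d,p)//B3LYP-D3(BJ)/def2-SVP in the gas phase. With it goes a reaction energy of -30.8 kcal/mol between the separate, relaxed molecules of the two sides, in electronic energy at M06-2X/6-311+G(d,p)//B3LYP-D3(BJ)/def2-SVP in the gas phase. Again, the shift: from B3LYP-D3(BJ)/def2-SVP to M06-2X/6-311+G(d,p)//B3LYP-D3(BJ)/def2-SVP the barrier, counted from the separated molecules, rises by 4.2 kcal/mol; both barriers are in electronic energy in the gas phase.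

One level remains, ωB97X-D/6-311+G(d,p). On the same structures you find a 23.8 kcal/mol barrier above the separated molecules, in electronic energy at ωB97X-D/6-311+G(d,p)//B3LYP-D3(BJ)/def2-SVP in the gas phase. The step as a whole shows a reaction energy of -29.6 kcal/mol between the separate, relaxed molecules of the two sides, in electronic energy at ωB97X-D/6-311+G(d,p)//B3LYP-D3(BJ)/def2-SVP in the gas phase. How far from the starting level are you here? From B3LYP-D3(BJ)/def2-SVP to ωB97X-D/6-311+G(d,p)//B3LYP-D3(BJ)/def2-SVP the barrier, counted from the separated molecules, rises by 5.8 kcal/mol; both barriers are in electronic energy in the gas phase.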